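When a step like this reaches my desk, I check the ends of each partner and what hangs on them. The reaction as drawn is `C[C:3]#[N+:7][O-:5].CC(C)/[CH:2]=[CH:4]/[N+](=O)[O-]>>CC(C)[C@H:2]1[O:5][N:7]=[C:3](C)[C@@H:4]1[N+](=O)[O-]`. On the left stands a nitrile oxide. A methyl group sits on C3, a triple bond runs from C3 to N7, N7 carries the positive formal charge and O5 carries the negative one. The other partner is an alkene whose two carbons, C2 and C4, each hold one hydrogen. C2 bears the isopropyl group and C4 bears the nitro group. So the nitrile oxide offers two ends, C3 and O5, and the alkene offers two carbons, each with its own group.

Now read across the arrow. C3 is bonded to C4 in the product, and O5 is bonded to C2. The carbon with the methyl group has met the carbon with the nitro group, and the oxygen has met the carbon with the isopropyl group. The product has a ring of five atoms, running O5, N7, C3, C4, C2 and back to O5. C4-C2 drops to a single bond. N7 and O5 carry no formal charge in the product, and N7 is joined to C3 by a double bond. C2 and C4 are both stereocentres as drawn, each with one hydrogen and its group. At the saddle point the reacting atoms form a ring of five atoms. How high is the pass to that saddle point?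

No structure was relaxed in a solvent: each number there rests on single points at the gas-phase geometries and is set against the gas phase; energies are electronic, at B3LYP-D3(BJ)/def2-SVP, the barrier counted from the complex of the two partners; 0.5 kcal/mol or less counts as about the same. The calculation gives the step a barrier of 15.9 kcal/mol in the gas phase. Acetonitrile lowers the barrier by 0.8 kcal/mol in the conductor-like model and lowers it by 0.4 kcal/mol in SMD: the second counts as about the same as in the gas phase. The methyl group stays on C3 through the step. Toluene lowers the barrier by 0.4 kcal/mol in the conductor-like model and raises it by 0.4 kcal/mol in SMD: both count as about the same as in the gas phase. The nitro group stays on C4 and the isopropyl group stays on C2. Between the two solvents in the conductor-like model the barrier differs by 0.4 kcal/mol, which counts as about the same. By charge is meant the IAO charge. The labelled atoms are C2 and C4 of the alkene and C3, N7 and O5 of the nitrile oxide: at them C3-C4 and O5-C2 form, C4-C2 goes from double to single, and C3-N7 goes from triple to double. Signs aside, the labelled atoms bear about as much charge at the transition state as at the reactant end of the path. Of every 100 steps computed alike whose labelled atoms bear about as much charge, signs aside, at the transition state, acetonitrile in the conductor-like model lowers the barrier in 48, leaves it about the same in 35 and raises it in 17: this step is one of the 48 with the lower barrier; in SMD acetonitrile leaves this step's barrier about the same.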